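Here is the drawing: `O=C(NCCCC[C@H:5]([C:6]([N:1]1[CH2:2]CC[CH2:4]1)=[O:3])[NH2:7])Oc1ccccc1`. Walk it from the left end. A phenyl ring hangs on an oxygen, and that oxygen leads to the carbonyl of a carbamate. The carbamate nitrogen carries a straight chain of methylene groups, and the chain ends at C5, a stereocentre that also holds a hydrogen, the free amino nitrogen N7 and the carbonyl carbon C6. C6 bears O3 and is bonded to N1, the nitrogen of a pyrrolidine ring. No bond forms or breaks: this is a turn about the bond from carbon to nitrogen in a tertiary amide. The axis is C6-N1: on its nitrogen side sit the ring carbons C2 and C4, and on its carbon side sit O3 and C5. The phenyl ring and the carbamate lie far down the chain from this axis. Energies and structures were computed with OrbMol v2, which is a neural network potential.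

The drawing leaves some things open. Which ring carbon faces O3 at each end of the motion? What shape does N1 take halfway round, and does the axis stretch there? Does the amino group on C5 hold its place while the ring turns? And what does the whole trip cost?

First, the ring carbons. At the start C2 stands on the side of O3, and at the end C4 does. The dihedral angle O3-C6-N1-C2 runs from about -5° through -65° in the transition state to about -170°. The dihedral angle O3-C6-N1-C4 reads 51° at the transition state, against about -175° at the start and about 0° at the end. At the transition state C2 and C4 straddle the carbonyl plane and lean toward O3.

Next, the axis and its nitrogen. C6-N1 runs from 1.35 Å through 1.44 Å at the saddle to 1.35 Å. At the start the angle sum at N1 is 359°, at the saddle point about 330°, at the end 360°.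

The carbonyl carbon has its own readings. C6-O3 measures 1.20 Å at the saddle, against 1.22 Å at the start and 1.23 Å at the end. At the saddle point C6-C5 is 1.51 Å; it is 1.53 Å at the start and 1.53 Å at the end.

Last among the shapes comes the amino group. A turn about C5-C6 comes with the motion. The dihedral angle N7-C5-C6-O3 runs from about 105° at the start to -128° in the transition state and to about -145° at the end.

The potential was fitted to ωB97M-V in def2-TZVPD. Now for the energy ledger of the whole path. Counting starts at the starting form, in gas-phase electronic energy. The path runs over a saddle point 16.5 kcal/mol above the start. The path was traced from a single initial conformer. The step ends 3.0 kcal/mol above its start. The end form then faces a barrier of 13.5 kcal/mol for the way back. Only one of the two paths over the top was calculated.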